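We begin with what the forecaster had on the board: the two structures, the bonds that change, the level, the medium and what was asked. It had no number of the calculation. We draw the same step for ourselves: `FC(F)(F)[C:4]([CH:8]=[CH2:6])=[CH2:5].O=C1C=C(F)C(=O)[CH:2]=[CH:3]1>>O=C1C=C(F)C(=O)[C@H:2]2[CH2:6][CH:8]=[C:4](C(F)(F)F)[CH2:5][C@@H:3]12`.

The step drawn here, read from left to right, is a Diels-Alder reaction.

Partner A is `[CH2:6]=[CH:8][C:4](=[CH2:5])C(F)(F)F`, which bears C4, C5, C6 and C8, and partner B is `O=C1[CH:3]=[CH:2]C(=O)C(F)=C1`, which bears C2 and C3.

Let us read the drawing slowly. Partner A is an open chain of four carbons, C5, C4, C8 and C6, with the trifluoromethyl group on C4. C5 and C6 are its two methylene ends. Partner B is a six-membered ring with two carbonyl groups. C2 and C3 are joined by the ring double bond that carries no fluorine, and each stands next to a carbonyl carbon. The fluorine sits on the other ring double bond. Two bonds form, C6-C2 and C5-C3, and a new ring of six atoms closes. C8-C4 rises to a double bond. C6-C8 and C4-C5 each drop to a single bond, and so does C2-C3. The path we follow is the exo one.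

What should happen, going by the structures alone? The forecaster reasoned that partner B should be strongly electron-poor because both reacting carbons sat next to carbonyl groups. It reasoned that the fluorine should pull further density away. It thought that the trifluoromethyl group would drain density from partner A and weaken its ability to donate. The forecaster concluded that both partners would be electron-poor, and that the climb should be higher than for partner A stripped of that group. The two new bonds were expected to differ. The forecaster reasoned that the group on C4 would deplete the adjacent end C5 more than the remote end C6. It inferred that C6 should be the better nucleophilic end. Its bond to C2 should be the more advanced, and C5-C3 should trail. The forecaster judged that the step would release energy and that the bonds would still be long, so the transition state should be early.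

Now we turn to the calculation. It locates a saddle point with a single imaginary frequency of 435i cm-1, and the path has a single stage.

The optimised structure has C6-C2 measuring 2.32 Å at the transition state. The forecast of 2.18 Å for C6-C2 is 0.14 Å shorter than the calculated value and counts as a hit.

At the opposite end of the new ring we read C5-C3 measuring 2.21 Å. The forecast of 2.38 Å for C5-C3 is 0.17 Å longer than the calculated value. By these lengths, the forecast that C6-C2 would be the more advanced bond does not hold: C5-C3 is the shorter of the two.

In the finished product the new bonds stand at C6-C2 measuring 1.54 Å at the product end of the path and C5-C3 measuring 1.53 Å.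

Lengths alone give us one yardstick, and we want a second. Here by bond order is meant the Wiberg bond order in the IAO basis, by charge the IAO charge, at B3LYP-D3(BJ)/def2-SVP. The two new bonds carry a bond order of 0.31 for C6-C2 at the transition state and a bond order of 0.36 for C5-C3. Inside partner A the same structure has a bond order of 1.33 for C8-C4, a bond order of 1.54 for C6-C8 and a bond order of 1.47 for C4-C5. Partner B contributes a bond order of 1.43 for C2-C3. C6-C2 stands at 32% of its change in bond order, and C5-C3 stands at 36% of its change in bond order. On average the two forming bonds stand at 34% of their change in bond order. The pair shows a synchronicity of 0.94 at the transition state, and at the transition state, C5-C3 and C6-C2 are about equally far along.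

Where along the path does this structure stand? The blind forecast that the transition state would be early holds: this is an early transition state.

Now the frontier orbitals. Partner A brings the HOMO of partner A at -7.2 eV at B3LYP-D3(BJ)/def2-SVP and the LUMO of partner A at -1.6 eV at B3LYP-D3(BJ)/def2-SVP. Partner B brings the HOMO of partner B at -7.8 eV at B3LYP-D3(BJ)/def2-SVP and the LUMO of partner B at -3.9 eV at B3LYP-D3(BJ)/def2-SVP. The gap from the HOMO of partner B to the LUMO of partner A at B3LYP-D3(BJ)/def2-SVP, 6.2 eV, is larger than the gap from the HOMO of partner A to the LUMO of partner B at B3LYP-D3(BJ)/def2-SVP, 3.3 eV.

That leaves the energies, and we fix our convention before writing any on the board: unless something else is named, an energy here is an electronic energy at B3LYP-D3(BJ)/def2-TZVP on geometries from B3LYP-D3(BJ)/def2-SVP in the gas phase, and a barrier is counted from the separated molecules. Over the whole step the calculation arrives at a reaction energy of -38.4 kcal/mol in electronic energy between the separate, relaxed molecules of the two sides at B3LYP-D3(BJ)/def2-TZVP//B3LYP-D3(BJ)/def2-SVP in the gas phase.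

How high is the climb on the way there? We take the cost of shaping each partner for the saddle point. The electronic distortion energy of partner A at B3LYP-D3(BJ)/def2-SVP in the gas phase, 18.6 kcal/mol, is larger than that of partner B, 8.5 kcal/mol. The 18.6 kcal/mol of electronic energy to distort partner A, the 8.5 kcal/mol of electronic energy to distort partner B and the electronic interaction energy of -18.9 kcal/mol between them add up to the barrier of 8.2 kcal/mol in electronic energy above the separated molecules at B3LYP-D3(BJ)/def2-SVP in the gas phase.

Our last entry on the board is an 11.7 kcal/mol barrier in electronic energy above the separated molecules at B3LYP-D3(BJ)/def2-TZVP//B3LYP-D3(BJ)/def2-SVP in the gas phase. The blind forecast of 19.0 kcal/mol for the barrier in electronic energy above the separated molecules at B3LYP-D3(BJ)/def2-TZVP//B3LYP-D3(BJ)/def2-SVP in the gas phase lies 7.3 kcal/mol over the calculated value. On the same geometries the more reliable ωB97M-V/def2-TZVP gives this step a barrier of 15.0 kcal/mol and a reaction energy of -47.8 kcal/mol.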